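`CCC[Si-:8](CCC)[S@H+:6]C`

Two propyl groups sit on the silicon atom Si8 and a methyl group sits on the sulfur atom S6 in the step `CCC[Si-:8](CCC)[S@H+:6]C>>CCC[SiH:8](CCC)[S:6]C`. The step drawn here, read from left to right, is a shift of a hydrogen from sulfur to silicon in the Lewis adduct of a silylene with a single thiol molecule, the second half of the insertion into the S-H bond, computed in the gas phase. The reactant is one molecule, overall neutral, drawn with two opposite formal charges: minus on Si8, which has three bonds, and plus on S6, which also has three bonds, one of them to H6. The drawing specifies a configuration at S6. The product is one uncharged molecule, an isomer of the reactant, and no atom in it carries a formal charge. On the product side there is one new bond, Si8-H6, which forms. One bond is gone from the reactant side, S6-H6, which breaks. Si8 has four bonds in the product and S6 has two, and the product drawing specifies no configuration at either atom. H6 is the one atom whose bonding partner differs between the two sides.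

Geometries, harmonic frequencies and energies are all computed at B3LYP-D3(BJ)/def2-SVP in the gas phase; a reaction energy here is the product side's energy less the reactant side's, taken between the reactant and the product, each at its lowest located minimum; the class is one in which one molecule becomes another; each species counts as an ideal gas at 1 atm, 298.15 K; what is called the entropy term is minus the temperature times the change of entropy: plus where entropy is lost, minus where it is gained. A correction of +1.4 kcal/mol leads from this step's reaction energy of -53.5 kcal/mol in electronic energy to -52.1 kcal/mol in free energy. As many molecules come out as went in, so free motion is neither won nor lost to speak of: the entropy term alone comes to +0.9 kcal/mol; beside the entropy term stands +0.5 kcal/mol of zero-point energy and thermal enthalpy. Across all classes, over 17,607 computed steps in which one molecule becomes another (none larger than 26 non-hydrogen atoms), the corrections have +0.1 kcal/mol as their median, and four in five of them lie from -1.6 kcal/mol to +3.1 kcal/mol; a step of an unknown class can go by the rule by the count of molecules: its electronic reaction energy alone, with a margin of 3.0 kcal/mol. Counting this class alone, 141 steps give a median correction of +1.3 kcal/mol, four in five between +0.5 kcal/mol and +2.2 kcal/mol; this step's own correction lies inside that range. Knowing the class sharpens the estimate: add 1.3 kcal/mol to the electronic reaction energy of a further step to reach the one in free energy, margin 0.9 kcal/mol, the greatest distance from the median inside that range; at least four in five of the counted steps lie within it; what the margin covers is the correction's spread, not the error of a reaction energy; a class whose margin is over half of its median (0.9 kcal/mol on 1.3 kcal/mol) settles the correction's sign in four cases of five and leaves its size between +0.5 kcal/mol and +2.2 kcal/mol: the sign carries over, the amount does not. Here the rule by the count of molecules leaves -53.5 kcal/mol as it stands, and the calculation gives -52.1 kcal/mol: a gap of 1.4 kcal/mol, inside that rule's margin of 3.0 kcal/mol. With the class known, -53.5 kcal/mol plus 1.3 kcal/mol comes to -52.2 kcal/mol, which leaves 0.1 kcal/mol to the computed -52.1 kcal/mol, inside the class's margin of 0.9 kcal/mol; here the class's rule comes nearer.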